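`C[CH:5]([C-:6]=[NH2+:2])[C:9](=O)O`

C9-C6 and C9-C5: which has to be made and which has to be broken in `C[CH:5]([C-:6]=[NH2+:2])[C:9](=O)O>>C/[CH:5]=[C:6](/[C:9](=O)O)[NH2:2]`?

This step is classed by the bonds that change in it: a carbon-carbon bond forms, a carbon-carbon bond breaks, a carbon-carbon single bond becomes a double bond and a carbon-nitrogen double bond becomes a single bond; the other members are steps that start from one molecule, taken from a public data set and computed anew, that share this pattern. Of a structure only the changing bonds, and which of them have an atom in common, decide on membership; 10 non-hydrogen atoms is the largest member's size.

What is the starting molecule? It is a neutral molecule built around C5, which bears a methyl group, one hydrogen, C6 and C9. C9 is the carbon of a carboxylic acid group. As drawn, C6 has two neighbours, C5 and N2, and carries a formal negative charge. N2 is joined to C6 by a double bond, bears two hydrogens and carries a formal positive charge.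

Which bonds change, and between which atoms? C9-C5 breaks and C9-C6 forms, and the carboxylic acid group passes from C5 to the neighbouring C6. In the same step C6-C5 rises to a double bond and C6-N2 drops to a single bond. At the saddle point C5, C6 and C9 form a ring of three atoms, and N2 lies outside it.

What is new in the product? C5 and C6 now share a double bond. C5 bears the methyl group and one hydrogen, C6 bears the carboxylic acid group and N2, and N2 is an amino group. The formal charges are gone.

Geometries from B3LYP-D3(BJ)/def2-SVP; on them electronic energies in the gas phase, barriers from the minimum at the reactant end of the path.

21.2 kcal/mol at B3LYP-D3(BJ)/def2-SVP, 24.6 kcal/mol at ωB97M-V/def2-TZVP: this step's barrier moves by +3.4 kcal/mol between the two. The class's own record, 137 steps computed alike: a median move of +3.5 kcal/mol, eight of ten from +1.8 kcal/mol to +5.4 kcal/mol: this step lies inside that span. Take the barrier at B3LYP-D3(BJ)/def2-SVP of a next step computed alike and add the median of its class; the barrier at ωB97M-V/def2-TZVP should lie within 1.9 kcal/mol of that: the sum lay that near in eight of ten or more of the steps counted. On this step itself the barrier at B3LYP-D3(BJ)/def2-SVP lies 3.4 kcal/mol from the one at ωB97M-V/def2-TZVP; the median added brings it to 24.7 kcal/mol, 0.1 kcal/mol away: within the allowance. This step is one of the 137 steps counted.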